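`CC(=O)[CH:9]=[N+:8]=[N-:2].C[C:3]#[C:4]c1ccccn1`

Two bonds have to be made: C9-C4 and N2-C3. Here is the reaction as drawn: `CC(=O)[CH:9]=[N+:8]=[N-:2].C[C:3]#[C:4]c1ccccn1>>CC(=O)[C@H:9]1[N:8]=[N:2][C:3](C)=[C:4]1c1ccccn1`. No bond has to break outright. C9-N8 drops to a single bond, and C4-C3 drops from triple to double.

I take the partners one at a time. The diazo compound is `CC(=O)[CH:9]=[N+:8]=[N-:2]`. C9 bears one hydrogen and the carbonyl group, and it is doubly bonded to N8. N8 is doubly bonded to N2; N8 has the formal plus charge, N2 the formal minus. The alkyne is `C[C:3]#[C:4]c1ccccn1`. C3 and C4 share the triple bond. C3 bears a methyl group, and C4 bears the pyridyl ring.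

As drawn, from left to right, this step is a 1,3-dipolar cycloaddition of a diazo compound to an alkyne.

The two ends of the diazo compound go to the two ends of the alkyne: C9 to C4, N2 to C3. The result is `CC(=O)[C@H:9]1[N:8]=[N:2][C:3](C)=[C:4]1c1ccccn1`. Both formal charges are gone there. I walk the drawn ring: C9, N8, N2, C3, C4, and back to C9. That makes five atoms. N8 and N2 stand double-bonded, C3 and C4 too. C9 keeps its hydrogen and its carbonyl group.

Now the path. I need terms for it. The setting, unless another is named: electronic energy, B3LYP-D3(BJ)/def2-SVP, the gas phase, with a barrier measured from the complex of the two partners. By bond order is meant the Wiberg bond order in the IAO basis, by charge the IAO charge.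

I look at C9 and C4, then N2 and C3. Once 2% of the stretch of the path in which the bonds change lies behind, the electronic energy at B3LYP-D3(BJ)/def2-SVP in the gas phase has come to 16.4 kcal/mol above the complex of the two partners; C9-C4 measures 2.57 Å (bond order 0.06), N2-C3 measures 2.57 Å (0.06).

Where does the transition state lie? The transition state lies at 34% of the stretch of the path in which the bonds change.

How high is the climb to it? The climb comes out as a 24.9 kcal/mol barrier at B3LYP-D3(BJ)/def2-SVP in the gas phase, in electronic energy, above the complex of the two partners, beside a 24.8 kcal/mol barrier at ωB97M-V/def2-TZVP//B3LYP-D3(BJ)/def2-SVP in the gas phase, in electronic energy, above the complex of the two partners.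

How far have the two forming bonds come there? The two forming bonds have made 28% of their change in bond order at the transition state, on average: by that measure (under 40% early, over 60% late) it is early; where it lies on the way, in per cent of the stretch, is another measure.

At the transition state the reacting atoms form a ring of five atoms. It is s-trans: the oxygen of the carbonyl group on C9 is on the side of its bond to C9 away from the double bond C9-N8. The path runs in one stage.

Now I return to the same two pairs, C9 with C4 and N2 with C3. Once 99% of the stretch of the path in which the bonds change lies behind, the electronic energy at B3LYP-D3(BJ)/def2-SVP in the gas phase has come to 25.2 kcal/mol below the complex of the two partners; C9-C4 measures 1.54 Å (bond order 0.97), N2-C3 measures 1.50 Å (1.04). At 99% of that stretch the path is not yet at its end: the energy there lies 12.4 kcal/mol above the minimum at the product end of the path. The calculation gives a -37.6 kcal/mol reaction energy at B3LYP-D3(BJ)/def2-SVP in the gas phase, in electronic energy, between the minima at the two ends of the path.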